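`COC(=O)[C:4]1=[C:1](c2cccc(F)c2)[CH2:8][C:5](=[O:9])[CH2:6]1`

Reading the groups off the drawing: C4 carries a methyl ester, C1 carries a fluorophenyl group with the fluorine meta to the bond to C1, and the ketone carbon C5 has a methylene on each side, C6 and C8: `COC(=O)[C:4]1=[C:1](c2cccc(F)c2)[CH2:8][C:5](=[O:9])[CH2:6]1>>COC(=O)[C:4]([C:1](c1cccc(F)c1)=[CH2:8])=[CH2:6].[C-:5]#[O+:9]`.

As drawn, from left to right, this step is a cheletropic loss of carbon monoxide from a cyclic ketone to a diene.

The reactant is one five-membered ring, all carbon, with C6 between C5 and C4, C8 between C5 and C1, and the double bond of the ring between C4 and C1. O9 is the ketone oxygen, double-bonded to C5. C1 and C4 hold no hydrogen. The right side shows two molecules: an open-chain diene, `[CH2:6]=[C:4]([C:1](=[CH2:8])c1cccc(F)c1)C(=O)OC`, and carbon monoxide, `[C-:5]#[O+:9]`. Two bonds break, C8-C5 and C6-C5, both single bonds at the ketone carbon, and C5 leaves the ring with O9 as its one partner. No bond forms between atoms that were apart in the reactant. C8-C1 rises to a double bond, and C4-C6 rises to a double bond. C1-C4 drops to a single bond, and it is the link between the two double bonds of the diene, whose methylene ends are C8 and C6. C5-O9 is drawn double on the left and triple on the right, with a formal negative charge on C5 and a formal positive charge on O9.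

The structures are the gas-phase ones throughout, and a solvent model is laid on them in single-point calculations; all barriers rest on electronic energies from B3LYP-D3(BJ)/def2-SVP; each barrier stands above the reactant at its lowest located minimum. The barrier of this step is 56.4 kcal/mol in a conductor-like polarizable continuum model of acetonitrile, 58.3 kcal/mol in the SMD (solvation model based on density) continuum model of acetonitrile, and the shift is +1.9 kcal/mol. In the class as counted, 453 steps, the same change of model shifts the barrier by +1.3 kcal/mol in the median, and by +1.0 kcal/mol to +2.1 kcal/mol in eight of ten; this step is one of the counted; it lies within that span. Should a further step of the class come up, to get the barrier in the SMD model of acetonitrile, add 1.3 kcal/mol to the one in the conductor-like model of acetonitrile, plus or minus 0.8 kcal/mol, the farthest that the span runs from its median; the margin speaks of the shift alone and leaves open whether either model is right; the margin of this class is larger than half of its median shift (0.8 kcal/mol against 1.3 kcal/mol): in eight of ten counted steps the barrier shifts the same way, by +1.0 kcal/mol at one end and +2.1 kcal/mol at the other. Carried out on this step, the rule gives 56.4 kcal/mol plus 1.3 kcal/mol, that is 57.7 kcal/mol, while the SMD model of acetonitrile gives 58.3 kcal/mol, so that 0.6 kcal/mol lies between the two, inside the margin; without the 1.3 kcal/mol of the rule the gap is 1.9 kcal/mol.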